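Take the step `CC/[N:9]=[C:5](C)/[CH:1]=[C:4](/C)[O:8][C:7](C)=O>>CC[N:9](/[C:5](C)=[CH:1]\[C:4](C)=[O:8])[C:7](C)=O`. N9-C7 forms and O8-C7 breaks, so C7, the carbonyl carbon with its methyl group, leaves O8 and ends on N9. Between those two atoms runs the chain N9, C5, C1, C4, O8. Along it, C5-C1 rises to a double bond and C4-O8 rises to a double bond, while N9-C5 drops to a single bond and C1-C4 drops to a single bond. The ethyl group on N9 and the methyl groups on C5 and C4 keep their places. As drawn, from left to right, this step is a 1,5-shift of an acyl group from oxygen to nitrogen.

Where does the geometry of this step come from? The saddle point and the minima on both sides were optimised at B3LYP-D3(BJ)/def2-SVP, and every other level here is a single point on those geometries.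

How far does the barrier differ when the level changes, and in which direction? How far does the reaction energy differ? Both questions stay open until the levels have been taken in turn. Barriers are counted from the reactant at its lowest located minimum; unless something else is named they are given in electronic energy, in the gas phase, at B3LYP-D3(BJ)/def2-SVP.

Start with the basis set, the one thing that differs in the next level. Going from B3LYP-D3(BJ)/def2-SVP to B3LYP-D3(BJ)/6-31G(d)//B3LYP-D3(BJ)/def2-SVP, in electronic energy in the gas phase, moves the barrier, counted from the reactant at its lowest located minimum, by 0.8 kcal/mol, which counts as about the same.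

Two levels then keep the basis set of the geometry's own level and change the functional. Going from B3LYP-D3(BJ)/def2-SVP to PBE0-D3(BJ)/def2-SVP//B3LYP-D3(BJ)/def2-SVP, in electronic energy in the gas phase, lowers the barrier, counted from the reactant at its lowest located minimum, by 1.6 kcal/mol. The other member of that pair comes next. Going from B3LYP-D3(BJ)/def2-SVP to ωB97X-D/def2-SVP//B3LYP-D3(BJ)/def2-SVP, in electronic energy in the gas phase, moves the barrier, counted from the reactant at its lowest located minimum, by 0.8 kcal/mol, which counts as about the same.

Two levels remain, and each differs in both functional and basis set. Going from B3LYP-D3(BJ)/def2-SVP to M06-2X/6-311+G(d,p)//B3LYP-D3(BJ)/def2-SVP, in electronic energy in the gas phase, raises the barrier, counted from the reactant at its lowest located minimum, by 2.2 kcal/mol. The remaining level closes the series. Going from B3LYP-D3(BJ)/def2-SVP to ωB97M-V/def2-TZVP//B3LYP-D3(BJ)/def2-SVP, in electronic energy in the gas phase, raises the barrier, counted from the reactant at its lowest located minimum, by 2.5 kcal/mol.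

What are the barriers themselves, taken in the same order? The reference value is a barrier of 5.4 kcal/mol in electronic energy above the reactant at its lowest located minimum at B3LYP-D3(BJ)/def2-SVP in the gas phase. With the basis set changed, the calculation gives a barrier of 6.2 kcal/mol in electronic energy above the reactant at its lowest located minimum at B3LYP-D3(BJ)/6-31G(d)//B3LYP-D3(BJ)/def2-SVP in the gas phase. The pair with the other functionals opens with a barrier of 3.8 kcal/mol in electronic energy above the reactant at its lowest located minimum at PBE0-D3(BJ)/def2-SVP//B3LYP-D3(BJ)/def2-SVP in the gas phase. Its second member has a barrier of 6.3 kcal/mol in electronic energy above the reactant at its lowest located minimum at ωB97X-D/def2-SVP//B3LYP-D3(BJ)/def2-SVP in the gas phase. The pair that differs in both respects starts from a barrier of 7.6 kcal/mol in electronic energy above the reactant at its lowest located minimum at M06-2X/6-311+G(d,p)//B3LYP-D3(BJ)/def2-SVP in the gas phase. The series ends with a barrier of 7.9 kcal/mol in electronic energy above the reactant at its lowest located minimum at ωB97M-V/def2-TZVP//B3LYP-D3(BJ)/def2-SVP in the gas phase.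

Now the reaction energies, in the same order of levels. The step comes out with a -11.5 kcal/mol reaction energy in electronic energy between the separate, relaxed molecules of the two sides at B3LYP-D3(BJ)/def2-SVP in the gas phase and then a -10.5 kcal/mol reaction energy in electronic energy between the separate, relaxed molecules of the two sides at B3LYP-D3(BJ)/6-31G(d)//B3LYP-D3(BJ)/def2-SVP in the gas phase. The following pair has a -12.2 kcal/mol reaction energy in electronic energy between the separate, relaxed molecules of the two sides at PBE0-D3(BJ)/def2-SVP//B3LYP-D3(BJ)/def2-SVP in the gas phase and a -12.0 kcal/mol reaction energy in electronic energy between the separate, relaxed molecules of the two sides at ωB97X-D/def2-SVP//B3LYP-D3(BJ)/def2-SVP in the gas phase. The final pair has a -9.9 kcal/mol reaction energy in electronic energy between the separate, relaxed molecules of the two sides at M06-2X/6-311+G(d,p)//B3LYP-D3(BJ)/def2-SVP in the gas phase and a -9.3 kcal/mol reaction energy in electronic energy between the separate, relaxed molecules of the two sides at ωB97M-V/def2-TZVP//B3LYP-D3(BJ)/def2-SVP in the gas phase.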